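Four bonds are at stake in `C[CH:5]([CH3:1])[CH:3](N)[O:9]O>>C[CH:5]([O:9]O)[CH:3](N)[CH3:1]`: you have to make C3-C1 and C5-O9, and you have to break C5-C1 and C3-O9. The steps of one class all share one pattern of changing bonds between the same elements; in this step a carbon-carbon bond forms, a carbon-oxygen bond forms, a carbon-carbon bond breaks and a carbon-oxygen bond breaks; the members are steps that start from one molecule, taken from two public data sets and computed anew. The sorting looks at the changing bonds and at which of them share an atom, at nothing beyond in the molecule; the members hold up to 10 non-hydrogen atoms.

What are you looking at in the reactant? A branched chain of four carbons, with one amino group and one hydroperoxy group on the same carbon. Start at C5: it bears a hydrogen, the methyl carbon C1, a second methyl group with no label, and C3. Now C3: what does it carry? A hydrogen, the amino nitrogen, and the hydroperoxy group, bound through O9, whose other oxygen carries a hydrogen of its own. Which atoms react, then? Two carbons that each carry one hydrogen, C3 and C5, a methyl carbon, C1, and a peroxide oxygen, O9. At the saddle point these four form a ring of four atoms, running C1, C3, O9, C5. And the product? In it C3 bears the amino group and the methyl group C1, while C5 bears the unlabelled methyl group and the hydroperoxy group through O9.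

On geometries from B3LYP-D3(BJ)/def2-SVP throughout: electronic energies in the gas phase, with barriers from the minimum at the reactant end of the path. This step's barrier reads 86.4 kcal/mol at B3LYP-D3(BJ)/def2-SVP and 90.0 kcal/mol at ωB97M-V/def2-TZVP, a move by +3.6 kcal/mol. Among the 95 steps of its class computed alike the median move is +4.9 kcal/mol; between +1.5 kcal/mol and +8.1 kcal/mol lie eight of ten: this step lies inside that span. The barrier at B3LYP-D3(BJ)/def2-SVP with the class's median added came within 3.4 kcal/mol of the barrier at ωB97M-V/def2-TZVP in eight of ten or more of these steps: allow for as much on a next step of the class. This step's own two misses: 3.6 kcal/mol with nothing added, 1.3 kcal/mol with the median added (91.3 kcal/mol against 90.0 kcal/mol); the second is within the allowance. This step is itself among the 95 steps counted.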